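Look at the alkene partner as drawn, `O=[N+]([O-])/[CH:2]=[CH:8]/C1CC1`. C2 carries the nitro group and C8 carries the cyclopropyl ring, and each of these two carbons also bears one hydrogen. The two ends of the double bond therefore carry different groups. Now look at the other partner, `[CH:3]#[N+:1][NH-:6]`. It is a chain of three heavy atoms: C3 at one end with one hydrogen, N1 in the middle with a formal positive charge, and N6 at the other end with one hydrogen and a formal negative charge. C3 and N1 are joined by a triple bond, N1 and N6 by a single bond.

What can these two partners do with each other? The ends of the chain, C3 and N6, can each bond to one carbon of the double bond, so a ring of five atoms closes. How many ways can that happen? Two, and you can tell them apart by asking what the nitro-bearing carbon ends up bonded to. On the nitro-bearing carbon at carbon path, C3-C2 forms and N6-C8 forms, which gives `O=[N+]([O-])[C@@H:2]1[CH:3]=[N:1][NH:6][C@H:8]1C1CC1`. On the nitro-bearing carbon at nitrogen path, C3-C8 forms and N6-C2 forms, which gives `O=[N+]([O-])[C@H:2]1[NH:6][N:1]=[CH:3][C@@H:8]1C1CC1`. In both products, C2-C8 has dropped to a single bond and a double bond joins C3 and N1 as drawn.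

What did a forecaster make of these drawings with no calculation in hand? The forecaster reasoned that the nitro group would polarise the double bond and make C8 the electrophilic site. It thought that C3 would be the nucleophilic end of the chain. The forecaster expected C3 to bond to C8, and N6 should then close onto C2. It argued that the rival pairing would force charge onto the wrong atom of the alkene. The forecaster expected that the nitro-bearing carbon at nitrogen path would have the lower barrier.

The level is ωB97M-V/def2-TZVP//B3LYP-D3(BJ)/def2-SVP in the gas phase and the energies are given in electronic energy, unless something else is named; a barrier is counted from the separated molecules. The blind forecast that the nitro-bearing carbon at nitrogen path would have the lower barrier does not hold: the barrier in electronic energy above the separated molecules at ωB97M-V/def2-TZVP//B3LYP-D3(BJ)/def2-SVP in the gas phase on the nitro-bearing carbon at nitrogen path, 5.0 kcal/mol, and that on the nitro-bearing carbon at carbon path, 4.9 kcal/mol, are about the same.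

Now let us visit the two saddle points, and for these you need one convention: the bond orders are of Wiberg's kind, in the IAO basis, at B3LYP-D3(BJ)/def2-SVP. Start with the pairing where C3 meets C2 and N6 meets C8. In the calculation, C3-C2 has made 24% of its change in bond order at the transition state of the nitro-bearing carbon at carbon path, and N6-C8 has made 27% of its change in bond order. Now turn to the other pairing, where C3 meets C8 and N6 meets C2. For this saddle point the calculation finds that C3-C8 has made 32% of its change in bond order at the transition state of the nitro-bearing carbon at nitrogen path, and N6-C2 has made 18% of its change in bond order.

How far apart do the two barriers lie? The barrier in electronic energy above the separated molecules at ωB97M-V/def2-TZVP//B3LYP-D3(BJ)/def2-SVP in the gas phase of the nitro-bearing carbon at carbon path and that of the nitro-bearing carbon at nitrogen path lie 0.1 kcal/mol apart, which counts as about the same. The nitro-bearing carbon at carbon path and the nitro-bearing carbon at nitrogen path lie too close to name a winner.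

What, then, can you say about the two saddle points side by side? Begin with the average progress of the new bonds: the mean share of their change in bond order that the two forming bonds have made at the transition state of the nitro-bearing carbon at nitrogen path, 25%, and that at the transition state of the nitro-bearing carbon at carbon path, 26%, are about the same. Where do the two transition states sit along the way? The transition state is early in both paths. And how evenly do the two new bonds share the change on each path? The synchronicity at the transition state of the nitro-bearing carbon at carbon path, 0.94, is larger than that at the transition state of the nitro-bearing carbon at nitrogen path, 0.72.

Now move on to the far side of the reaction. Each product holds a five-membered ring, and the two rings differ in where the nitro group and the cyclopropyl ring are attached. What does the reaction energy say? The reaction energy in electronic energy between the separate, relaxed molecules of the two sides at ωB97M-V/def2-TZVP//B3LYP-D3(BJ)/def2-SVP in the gas phase on the nitro-bearing carbon at carbon path, -65.5 kcal/mol, is higher than that on the nitro-bearing carbon at nitrogen path, -69.7 kcal/mol.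

One question remains: how far does the gap hang on the method? The barrier in electronic energy above the separated molecules at B3LYP-D3(BJ)/def2-SVP in the gas phase on the nitro-bearing carbon at nitrogen path, 1.6 kcal/mol, and that on the nitro-bearing carbon at carbon path, 2.1 kcal/mol, are about the same.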